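In `C/[C:8]([C:9]#N)=[CH:3]/[CH:1]=O>>C[C:8]#[CH:3].N#[C:9][CH:1]=O`, one bond has to be made, C1-C9, and two have to be broken, C8-C9 and C1-C3. Its class: steps of two public data sets, computed anew, in which bonds between the same elements form, break and change their order in the same pattern. The reactant is an open-chain unsaturated aldehyde. Its formyl carbon, C1, bears one hydrogen and a double bond to oxygen, and a single bond joins it to C3. C3 bears one hydrogen and is double-bonded to C8. C8 carries a methyl group and a cyano group, whose carbon is C9; a single bond links C9 to C8, and a triple bond links it to nitrogen. As drawn, the cyano group on C8 and the formyl group on C3 stand cis across the double bond between C8 and C3, and the methyl group stands trans to the formyl group. Read along the skeleton, the four reacting carbons form an open chain in the order C9, C8, C3, C1, and the bond to be made joins the two ends of that chain. C9 exchanges one carbon partner for another: it is bonded to C8 in the reactant and to C1 in the product. C1 exchanges C3 for C9. C8-C3 rises to a triple bond. One molecule gives two: propyne, with its new carbon-carbon triple bond between C8, which keeps the methyl group, and C3, which keeps its hydrogen; and formyl cyanide, with its new bond from C1 to the cyano carbon C9. The carbon-oxygen double bond and the carbon-nitrogen triple bond stand as drawn on both sides of the equation. At the saddle point the reacting atoms C1, C3, C8 and C9 form a ring of four atoms. On geometries from B3LYP-D3(BJ)/def2-SVP throughout: electronic energies in the gas phase, with barriers from the minimum at the reactant end of the path. This step's barrier reads 93.5 kcal/mol at M06-2X/def2-TZVP and 93.6 kcal/mol at ωB97M-V/def2-TZVP, a move by +0.1 kcal/mol. Of its class 64 steps are computed alike: for them that move has a median of -0.1 kcal/mol, and eight of ten lie between -2.3 kcal/mol and +1.7 kcal/mol: this step lies inside that span. The class's median move, -0.1 kcal/mol, is small: what counts on a next step of this class computed alike is the allowance: the barrier at M06-2X/def2-TZVP with the median added came within 2.2 kcal/mol of the barrier at ωB97M-V/def2-TZVP in eight of ten or more of these steps. For this step too the sum came within the allowance: 93.4 kcal/mol, 0.2 kcal/mol from its barrier at ωB97M-V/def2-TZVP; with nothing added the two barriers lie 0.1 kcal/mol apart; this step is one of the 64 steps counted.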